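Which bonds have to be made and broken, label by label, in `CC[CH:4]=[N+:8]=[N-:1].C1[CH:9]=[CH:7]1>>CC[C@@H:4]1[N:8]=[N:1][C@@H:7]2C[C@H:9]12`? The step drawn here, read from left to right, is a 1,3-dipolar cycloaddition of a diazo compound to an alkene. Two bonds have to be made: C4-C9 and N1-C7.

What are the two molecules on the left? One is diazopropane, a chain of C4, N8 and N1 with a formal plus charge on N8 and a formal minus charge on N1. C4 bears an ethyl group and one hydrogen. The other is cyclopropene, a three-membered ring in which C9 and C7, each with one hydrogen, share a double bond and are both joined to a methylene carbon.

Which bonds are gone? C4-N8 drops to a single bond, and C9-C7 drops to a single bond. No pair of atoms comes apart.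

What stands on the right? The product is a bicycle without formal charges: a five-membered ring of C4, N8, N1, C7 and C9 is fused to a three-membered ring through C9-C7. The two nitrogens are joined by a double bond, and C4, C7 and C9 are drawn as stereocentres.

The energies are electronic, in the gas phase; one set of geometries, optimised at B3LYP-D3(BJ)/def2-SVP, serves both levels; reaction energies are differences between the separate, relaxed molecules of the two sides. The reaction energy of this step is -61.5 kcal/mol at B3LYP-D3(BJ)/def2-SVP, -67.3 kcal/mol at ωB97M-V/def2-TZVP: the reaction energy shifts by -5.8 kcal/mol. Over 719 counted steps of this class, shifts run from -7.4 kcal/mol to -4.4 kcal/mol in eight cases of ten, with a median of -5.9 kcal/mol; among those counted, this step lies inside that span. As to a further step of the class, take 5.9 kcal/mol off its reaction energy at B3LYP-D3(BJ)/def2-SVP to estimate the one at ωB97M-V/def2-TZVP, give or take 1.5 kcal/mol, as far as that span reaches from the median; it is the shift's spread that the margin measures: how near either level comes to the true value is another matter. Worked on this step, -61.5 kcal/mol less 5.9 kcal/mol makes -67.4 kcal/mol; the calculation at ωB97M-V/def2-TZVP has -67.3 kcal/mol, a gap of 0.1 kcal/mol, inside the margin.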